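`COc1ccc([CH:5]=[N+:9]=[N-:7])cc1.FC(F)C[C:8]#[CH:6]>>COc1ccc([C@H:5]2[N:9]=[N:7][CH:6]=[C:8]2CC(F)F)cc1`

`COc1ccc([CH:5]=[N+:9]=[N-:7])cc1.FC(F)(F)OC[C:8]#[CH:6]>>COc1ccc([C@@H:5]2[N:9]=[N:7][CH:6]=[C:8]2COC(F)(F)F)cc1`

Read from left to right, both reactions drawn here are of one class: each is a 1,3-dipolar cycloaddition of a diazo compound to an alkyne.

One thing differs between the two drawings: the alkyne of the difluoromethyl member has a difluoromethyl group on its methylene, and the alkyne of the trifluoromethoxy member has a trifluoromethoxy group at that spot, attached through its oxygen. The diazo compound is the same molecule in both, a para-methoxyphenyl diazomethane. Its C5 bears the aromatic ring and one hydrogen and is double-bonded to N9, which is double-bonded to the terminal N7. As drawn, N9 carries the formal plus charge and N7 the formal minus charge. Each alkyne is terminal: C6 bears the hydrogen and C8 bears the methylene.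

In both reactions, two bonds form: C5-C8 and N7-C6. No bond breaks as drawn. C5-N9 drops to a single bond, and the triple bond C8-C6 ends as a double bond.

The methylene stands next to C8, an atom that gains a bond. The changed group sits on that methylene, further off from the reacting atoms.

Each product is a five-membered ring made of C5, N9, N7, C6 and C8, with N9 double-bonded to N7 and C6 double-bonded to C8. In that ring, C5 bears the para-methoxyphenyl group and one hydrogen, C6 bears its hydrogen, and C8 bears the methylene with the changed group.

Both levels use one set of geometries, optimised at B3LYP-D3(BJ)/def2-SVP; the numbers compared are electronic energies in the gas phase; which barrier is the lower is said only for gaps over 1.0 kcal/mol; a barrier means, for both members, the height above the separated molecules.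

The difluoromethyl member's barrier stands at 19.3 kcal/mol and the trifluoromethoxy member's at 18.8 kcal/mol at B3LYP/def2-SVP; with 0.5 kcal/mol between the two, the barriers are too close to call.

At B3LYP-D3(BJ)/def2-SVP, the difluoromethyl member has a barrier of 11.5 kcal/mol and the trifluoromethoxy member one of 8.7 kcal/mol: the trifluoromethoxy member has the lower barrier, by 2.8 kcal/mol.

The barriers move by -7.8 kcal/mol for the difluoromethyl member and by -10.1 kcal/mol for the trifluoromethoxy member between B3LYP/def2-SVP and B3LYP-D3(BJ)/def2-SVP; the gap between the two, counted as the trifluoromethoxy member's barrier less the difluoromethyl member's, changes from -0.5 kcal/mol to -2.8 kcal/mol, by 2.3 kcal/mol.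

Across 560 counted pairs of 484 reactions in this class, a single barrier moves by a median of 6.9 kcal/mol, the gap of a pair by a median of 0.7 kcal/mol, signs left aside; eight of ten gaps stay within 1.8 kcal/mol; taken over the 401 pairs whose gap is called at B3LYP/def2-SVP: the same order at B3LYP-D3(BJ)/def2-SVP in 318, the other order in 18, too close to call in 65; the class's count takes in this pair too.

Turning to a further pair of the class, what the gap is at B3LYP/def2-SVP serves as the estimate at B3LYP-D3(BJ)/def2-SVP, and eight of ten stay within 1.8 kcal/mol of that; a barrier by itself moves by 6.9 kcal/mol in the median, at least twice as far as a gap (0.7 kcal/mol); what is counted is what the change of level does to a pair's gap, not the error of either level.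

With 2.3 kcal/mol, the move of this pair's gap lies beyond the allowance of 1.8 kcal/mol; and an order that cannot be called at B3LYP/def2-SVP is called at B3LYP-D3(BJ)/def2-SVP: the lower barrier is the trifluoromethoxy member's.

How often such an estimate holds was counted on some computed cases of the class; for further cases it may hold less often.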